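`O=[C:5]1NC[CH2:2][NH:7]1`

Student: If I quote a barrier for moving a hydrogen from carbon to the neighbouring nitrogen in this cyclic urea, how much does the number depend on the level I name?

Tutor: Begin with the bonds. C2-H2 breaks and N7-H2 forms, and that is all the drawn structures ask for. The starting molecule is `O=[C:5]1NC[CH2:2][NH:7]1`, a ring of five atoms in which the carbonyl carbon C5 carries two nitrogens and two methylene groups close the ring. C2 is one of those methylene carbons, and N7 is the ring nitrogen bonded directly to it. H2 leaves C2 and lands on N7, one atom along. The product is `O=[C:5]1NC[CH-:2][NH2+:7]1`. Read its formal charges: C2 has kept the electron pair and is drawn with a negative charge, while N7 now holds two hydrogens and is drawn with a positive charge. The two charges stand on adjacent atoms, and the molecule as a whole stays neutral.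

At the saddle point the reacting atoms C2, H2 and N7 form a ring of three atoms, the hydrogen bridging a bond that already exists.

The saddle point and the minima on both sides of it were optimised at B3LYP-D3(BJ)/def2-SVP. Each other level is a single point on those geometries. Two questions are open. How high is the climb at the geometry's own level? How far does the number move when the level changes?

A convention comes before any energy: barriers are counted from the minimum at the reactant end of the path; unless something else is named they are given in electronic energy, in the gas phase, at B3LYP-D3(BJ)/def2-SVP.

For the climb itself, the calculation gives a barrier of 89.2 kcal/mol in electronic energy above the minimum at the reactant end of the path at B3LYP-D3(BJ)/def2-SVP in the gas phase. For the second level it gives a barrier of 89.6 kcal/mol in electronic energy above the minimum at the reactant end of the path at B3LYP/def2-SVP//B3LYP-D3(BJ)/def2-SVP in the gas phase. The next level brings a barrier of 89.1 kcal/mol in electronic energy above the minimum at the reactant end of the path at M06-2X/def2-TZVP//B3LYP-D3(BJ)/def2-SVP in the gas phase. The final one yields a barrier of 88.3 kcal/mol in electronic energy above the minimum at the reactant end of the path at ωB97M-V/def2-TZVP//B3LYP-D3(BJ)/def2-SVP in the gas phase.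

What about the energy of the charge-separated product? At the geometry's own level the calculation gives a reaction energy of 71.7 kcal/mol in electronic energy between the minima at the two ends of the path at B3LYP-D3(BJ)/def2-SVP in the gas phase. For the second level it gives a reaction energy of 72.3 kcal/mol in electronic energy between the minima at the two ends of the path at B3LYP/def2-SVP//B3LYP-D3(BJ)/def2-SVP in the gas phase. Then come a reaction energy of 69.8 kcal/mol in electronic energy between the minima at the two ends of the path at M06-2X/def2-TZVP//B3LYP-D3(BJ)/def2-SVP in the gas phase and a reaction energy of 69.3 kcal/mol in electronic energy between the minima at the two ends of the path at ωB97M-V/def2-TZVP//B3LYP-D3(BJ)/def2-SVP in the gas phase.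

Now your question proper, the shifts of the barrier, in the same order of levels. According to the calculation, going from B3LYP-D3(BJ)/def2-SVP to B3LYP/def2-SVP//B3LYP-D3(BJ)/def2-SVP, in electronic energy in the gas phase, moves the barrier, counted from the minimum at the reactant end of the path, by 0.4 kcal/mol, which counts as about the same. Likewise, going from B3LYP-D3(BJ)/def2-SVP to M06-2X/def2-TZVP//B3LYP-D3(BJ)/def2-SVP, in electronic energy in the gas phase, moves the barrier, counted from the minimum at the reactant end of the path, by 0.1 kcal/mol, which counts as about the same. And finally, going from B3LYP-D3(BJ)/def2-SVP to ωB97M-V/def2-TZVP//B3LYP-D3(BJ)/def2-SVP, in electronic energy in the gas phase, moves the barrier, counted from the minimum at the reactant end of the path, by 0.9 kcal/mol, which counts as about the same.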